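Look at this step with me: `O=C1CC[N+:9](=[CH2:4])[N-:6]1.C1CC([CH:1]=[CH2:2])C1>>O=C1CC[N:9]2[CH2:4][C@@H:1](C3CCC3)[CH2:2][N:6]12`. The first thing the forecaster thought was that this alkene should bear no group that conjugates or polarizes. The step drawn here, read from left to right, is a 1,3-dipolar cycloaddition of an azomethine imine to an alkene. To keep the names straight, partner A is `[CH2:4]=[N+:9]1CCC(=O)[N-:6]1`, which bears C4, N6 and N9, and partner B is `[CH2:2]=[CH:1]C1CCC1`, which bears C1 and C2.

Now read the drawing as you would at the board. What does partner A hold? Its five-membered ring carries a carbonyl group. N6 stands next to the carbonyl carbon with the formal negative charge, and N9 bears the formal positive charge with a double bond out of the ring to C4. And partner B? A cyclobutyl ring hangs on C1, and C2 is the methylene end. Which bonds must change? C4-C1 forms and N6-C2 forms, while C4-N9 drops to a single bond and C1-C2 drops to a single bond.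

What would you make of this with only the structures in front of you? The forecaster reasoned that neither frontier pairing should be strongly favoured. It concluded that the barrier should not be low. The cyclobutyl group on C1 should also slow the approach of C4 somewhat.

How would the two new bonds compare at the saddle point? The forecaster reasoned that C4 was the more electrophilic end of the dipole, and that the electron density of the alkene would be more available to it. It expected C4-C1 to run ahead of N6-C2. The bond to N6 should trail because N6 would still share in delocalization with the carbonyl. The forecaster judged that both distances should lie well short of the separated partners, and that they should stay clear of product bond lengths. That leaves the look of the transition state. The forecaster judged it to be central, given a strongly exothermic ring closure.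

Now to the calculation, one item at a time. Before any energy, fix the terms: unless something else is named, an energy here is an electronic energy at B3LYP-D3(BJ)/def2-TZVP on geometries from B3LYP-D3(BJ)/def2-SVP in the gas phase and a barrier is counted from the complex of the two partners. How high is the climb? The calculation gives a barrier of 16.7 kcal/mol in electronic energy above the complex of the two partners at B3LYP-D3(BJ)/def2-TZVP//B3LYP-D3(BJ)/def2-SVP in the gas phase. The blind forecast of 19.5 kcal/mol for the barrier in electronic energy above the complex of the two partners at B3LYP-D3(BJ)/def2-TZVP//B3LYP-D3(BJ)/def2-SVP in the gas phase came out 2.8 kcal/mol too high. Where does the path end? It closes with a -27.8 kcal/mol reaction energy in electronic energy between the minima at the two ends of the path at B3LYP-D3(BJ)/def2-TZVP//B3LYP-D3(BJ)/def2-SVP in the gas phase. What sort of path is it? Along the path the bonds change in one stage.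

You can inspect the saddle point next. It has a single imaginary frequency of 380i cm-1. C4-C1 makes up 66% of the stretching of the two forming bonds in the imaginary mode, and N6-C2 makes up 34% of the stretching of the two forming bonds in the imaginary mode. The optimised structure has C4-C1 at 2.16 Å at the transition state. The forecast of 2.20 Å for C4-C1 came out 0.04 Å too long, which counts as a hit. For the other new bond, the same structure has N6-C2 at 2.22 Å. The forecast of 2.32 Å for N6-C2 came out 0.10 Å too long, which counts as a hit. Set beside these, the path ends with C4-C1 at 1.55 Å at the product end of the path and N6-C2 at 1.44 Å.

Which brings you to the last question: how far have the bonds come? For these quantities, bond orders are Wiberg bond orders in the IAO basis and charges are IAO charges, at B3LYP-D3(BJ)/def2-SVP. The new bonds carry a C4-C1 bond order of 0.40 at the transition state and an N6-C2 bond order of 0.32. The two bonds drawn double on the left carry a C4-N9 bond order of 1.35 and a C1-C2 bond order of 1.51. C4-C1 has made 41% of its change in bond order, and N6-C2 has made 33% of its change in bond order. The two forming bonds have made 37% of their change in bond order on average. The blind forecast that the transition state would be central does not hold: the saddle point is early. This step's reaction energy is better taken from ωB97M-V/def2-TZVP, which on the same geometries gives -38.7 kcal/mol.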